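Which bonds have to be made and broken in this reaction, `c1ccc(-c2cn[c:2]([N:3]=[N+:5]=[N-:6])[n:9]c2)cc1>>c1ccc(-c2cn[c:2]3[n:3][n:5][n:6][n:9]3c2)cc1`? Take the labels and work it out with me. One bond forms, N9-N6, and it joins the end nitrogen of the azide group, N6, to the ring nitrogen N9. And what breaks? Nothing outright: every bond drawn on the left remains on the right in some order, no hydrogen moves, and the two sides are isomers.

Now follow the chain as you would with a pencil. It leaves the pyrimidine ring at C2, runs through N3 and N5, and ends at N6. Where is N9? It stands right beside C2 in the same ring, so the end of the chain can reach it and a loop closes. How many atoms are in that loop? Count them: C2, N3, N5, N6, N9. That makes a five-membered ring of one carbon and four nitrogens, and it shares C2 and N9 with the six-membered ring.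

What else do the drawings tell you? C2-N3 is single on the left and gains double-bond character on the right. The formal plus on N5 and the formal minus on N6 are gone from the product, which carries no formal charges at all. N9 has two neighbours on the left and three on the right.

And the rest of the molecule? C2 has two ring nitrogens beside it, and they are equivalent as drawn, with the phenyl group on the carbon opposite C2. That group and the second ring nitrogen appear in none of the bond changes. What does closing the new ring cost?

Each number in a solvent rests on single points at the gas-phase geometries, in electronic energy at B3LYP-D3(BJ)/def2-SVP, and is set against the gas phase; the barrier is counted from the minimum at the reactant end of the path; up to 0.5 kcal/mol counts as about the same. For this closure the calculation finds a barrier of 24.8 kcal/mol in the gas phase. The conductor-like model lowers the barrier by 2.0 kcal/mol in acetonitrile and lowers it by 1.0 kcal/mol in toluene. SMD lowers the barrier by 3.0 kcal/mol in acetonitrile and lowers it by 1.7 kcal/mol in toluene. The two continuum models part most for acetonitrile: SMD gives a barrier 1.0 kcal/mol lower than the conductor-like model. Charges are IAO charges. The labelled atoms are C2 of the pyrimidine ring, its neighbouring ring nitrogen N9 and the three azide nitrogens N3, N5 and N6, and the bonds that change at them are N9-N6, which forms, C2-N3, which gains double-bond character, N3-N5, which goes from double to aromatic as drawn, and N5-N6, whose order changes. Signs aside, the labelled atoms bear 0.39 e less charge at the transition state than at the reactant end of the path. Take 100 steps computed alike whose labelled atoms bear over 0.10 e less charge, signs aside, at the transition state: acetonitrile in the conductor-like model lowers the barrier in 31 of them, leaves it about the same in 36 and raises it in 33; this step is among the 31 with the lower barrier; in SMD acetonitrile lowers this step's barrier.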